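`[CH:3]#[N+:7][O-:9].c1coc([C:4]#[N:8])n1`

At the saddle point the bonds change in a ring of five reacting atoms, C3, N7, O9, C4 and N8, and the reaction as drawn is `[CH:3]#[N+:7][O-:9].c1coc([C:4]#[N:8])n1>>c1coc(-[c:4]2[o:9][n:7][cH:3][n:8]2)n1`. The step drawn here, read from left to right, is a 1,3-dipolar cycloaddition of a nitrile oxide to a nitrile.

The nitrile oxide `[CH:3]#[N+:7][O-:9]` is a chain of three heavy atoms: C3, N7 and O9. C3 stands at the open carbon end and bears one hydrogen, the only hydrogen in this molecule. It is joined to N7 by a triple bond. N7 carries a formal positive charge and is bonded to C3 and O9 alone. O9 is a terminal oxygen, held by a single bond to N7, and it carries a formal negative charge. The two charges cancel, and the molecule is neutral overall.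

The nitrile `[N:8]#[C:4]c1ncco1` is a cyano group on an oxazole ring. That ring has five atoms: one oxygen, one nitrogen and three carbons, two of which carry hydrogen. The ring carbon that holds the cyano group lies between the ring oxygen and the ring nitrogen. C4 is the cyano carbon, bonded to that ring carbon and joined by a triple bond to N8. N8 is the terminal nitrogen and has no other neighbour. The atoms of the oxazole ring carry no labels, and its bonds are drawn the same on both sides of the arrow.

Two bonds form. C3-N8 joins the carbon end of the nitrile oxide to the nitrogen of the cyano group, and O9-C4 joins the oxygen end to the cyano carbon. C3-N7 drops to a double bond, and N8-C4 drops to a double bond too. N7-O9 is drawn as a single bond on both sides.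

The product `c1coc(-[c:4]2[n:8][cH:3][n:7][o:9]2)n1` has a new five-membered oxadiazole ring, and the formal charges are gone. O9, N7 and N8 are ring atoms with no substituent, C3 keeps its hydrogen, and C4 carries the oxazole ring.

Counted from the separated molecules; in this class two molecules meet at the saddle point; all at B3LYP-D3(BJ)/def2-SVP, geometries and harmonic frequencies too, as ideal gases at 298.15 K and 1 atm each. Added here are the changes in zero-point energy and thermal enthalpy and the entropy term, which is minus the temperature times the change in entropy. In electronic energy 12.6 kcal/mol, in free energy 23.8 kcal/mol: this reaction's correction comes to +11.2 kcal/mol. The entropy term alone comes to +10.9 kcal/mol: at the saddle point two molecules move as one unit, and free motion has turned into vibration. 56 reactions of the class are counted: their median correction is +12.7 kcal/mol, and four of five run from +11.7 kcal/mol to +13.6 kcal/mol; here it lies under that range. For a further reaction of the class: its electronic barrier plus 12.7 kcal/mol, margin 1.0 kcal/mol: enough in at least four of five counted reactions. For this reaction the sum is 25.3 kcal/mol, the computed barrier 23.8 kcal/mol: a gap of 1.5 kcal/mol, outside the margin.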